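Let us begin with what the forecaster could see. It saw the structures, the bonds that change, the level, the medium and what was asked. It saw no number of the calculation. So we put on the board just what it had, and we leave every calculated value aside for the moment.

Here is the step as drawn: `CC(=O)OC[C:3]1=[CH:7][C@H:1]([SiH3:9])[CH:6]=[CH:4]1>>CC(=O)OC[C:3]1=[CH:4][C@@H:6]([SiH3:9])[CH:1]=[CH:7]1`. Let us walk around the ring with the labels. The ring has five carbons. C1 carries the silyl group and one hydrogen, and its neighbours in the ring are C7 and C6. From C7 we pass to C3, which carries the side chain with the ester group, then on to C4, and from C4 to C6, which closes the ring. The reactant has its two ring double bonds at C3-C7 and C6-C4.

Now compare the right-hand side with the left. Si9-C1 breaks and Si9-C6 forms. C1-C7 rises to a double bond, and so does C4-C3. C6-C4 drops to a single bond, and so does C3-C7. The silyl group ends up on C6, and C6 now carries the hydrogen-and-silicon pair that C1 had on the left.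

The step drawn here, read from left to right, is a [1,5]-sigmatropic shift of a silyl group around a cyclopentadiene ring.

What can one say from the drawing alone? The forecaster reasoned that silicon was large and soft. The forecaster pictured silicon bonding to both carbons at once in a three-centre arrangement. It reasoned that the ring would already hold C1 and C6 close together. The forecaster expected a facile shift and put a figure on the barrier. The silicon was expected to bridge C1 and C6 at roughly equal distances. Each of the two contacts should be stretched beyond a normal silicon-carbon single bond and should stay in bonding range. The forecaster concluded that the transition state would lie centrally between reactant and product because the two bonds would be so alike in length.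

With that on the board, we turn to the calculation and take its answers one at a time. For the energies, unless something else is named, an energy here is an electronic energy with zero-point energy at ωB97M-V/def2-TZVP on geometries from B3LYP-D3(BJ)/def2-SVP in the gas phase, and a barrier is counted from the reactant at its lowest located minimum.

We begin with the two ends of the step. For the step as drawn, the calculation gives a reaction energy in electronic energy with zero-point energy between the separate, relaxed molecules of the two sides at ωB97M-V/def2-TZVP//B3LYP-D3(BJ)/def2-SVP in the gas phase that comes to 0.0 kcal/mol.

Next on the board: how high is the pass? The climb comes out as a 12.3 kcal/mol barrier in electronic energy with zero-point energy above the reactant at its lowest located minimum at ωB97M-V/def2-TZVP//B3LYP-D3(BJ)/def2-SVP in the gas phase. The blind forecast of 14.0 kcal/mol for the barrier in electronic energy with zero-point energy above the reactant at its lowest located minimum at ωB97M-V/def2-TZVP//B3LYP-D3(BJ)/def2-SVP in the gas phase lies 1.7 kcal/mol over the calculated value and counts as a hit.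

Let us follow the silicon now, beginning on the left of the arrow. The optimised reactant has an Si9-C1 distance of 1.92 Å at the reactant end of the path. Then we go to the top of the pass and look at the new contact. There the calculation has an Si9-C6 distance of 2.15 Å at the transition state. The forecast of 2.22 Å for Si9-C6 is 0.07 Å longer than the calculated value and counts as a hit. Back to the old contact at that same point, where the computed structure has an Si9-C1 distance of 2.15 Å. The forecast of 2.22 Å for Si9-C1 is 0.07 Å longer than the calculated value and counts as a hit. The right-hand end of the path closes this part of the story with an Si9-C6 distance of 1.92 Å at the product end of the path.

Lengths are one way of looking at the saddle point, and bond orders are another. Bond orders are Wiberg bond orders in the IAO basis and charges are IAO charges, at B3LYP-D3(BJ)/def2-SVP. The two silicon contacts carry an Si9-C6 bond order of 0.43 at the transition state and an Si9-C1 bond order of 0.43. Around the ring we write down a C1-C7 bond order of 1.35 and a C6-C4 bond order of 1.35. The remaining pair of ring bonds has a C4-C3 bond order of 1.41 and a C3-C7 bond order of 1.41.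

What about the charges? We set each atom's two values side by side on the board. The silicon has 0.65 e on Si9 at the reactant end of the path and 0.69 e on Si9 at the transition state. The carbon it leaves has -0.35 e on C1 at the reactant end of the path and -0.24 e on C1 at the transition state. The carbon it goes to has -0.16 e on C6 at the reactant end of the path and -0.24 e on C6 at the transition state.

One question remains on the board: where along the way does the saddle point stand? The path runs in one stage. Si9-C6 has covered 50% of the way to its product bond order at the transition state, and Si9-C1 has covered 49% of the way to its product bond order. On average the two forming and breaking bonds stand at 50% of their change in bond order. The calculation also assigns the step a synchronicity of 0.99 at the transition state. The blind forecast that the transition state would be central holds: the transition state is central.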